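`Fc1ccc([C:4]#[N+:2][O-:3])cc1.C[C:7]#[C:1]Br`

Start from the ring in which the bonds change: at the saddle point the reacting atoms C4, N2, O3, C1 and C7 form a ring of five atoms. The whole step is `Fc1ccc([C:4]#[N+:2][O-:3])cc1.C[C:7]#[C:1]Br>>C[c:7]1[c:4](-c2ccc(F)cc2)[n:2][o:3][c:1]1Br`. One reactant is `Fc1ccc([C:4]#[N+:2][O-:3])cc1`, with a formal positive charge on N2 and a formal negative charge on O3, and with the fluorophenyl group on C4. The other reactant is `C[C:7]#[C:1]Br`, where C7 carries the methyl group and C1 carries the bromine.

Reading the product `C[c:7]1[c:4](-c2ccc(F)cc2)[n:2][o:3][c:1]1Br`: two bonds form. C4-C7 is a new bond, and O3-C1 is a new bond, so bromine ends up on the carbon next to oxygen and the methyl carbon next to the aryl-bearing carbon. No bond is broken outright in the drawing.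

Note to self on how the calculations are set up. The saddle point and the minima on both sides were optimised at B3LYP-D3(BJ)/def2-SVP in the gas phase, and every other level is a single point on those structures.

Questions to keep open while reading on. How high is the barrier at the level of the geometries? What does the other basis set do to it with the name of the functional kept? What does the other functional do to it with the basis set kept?

Convention for these notes: energies are given in electronic energy at B3LYP-D3(BJ)/def2-SVP in the gas phase, unless something else is named, and a barrier is counted from the separated molecules.

Shifts before absolute values. Basis set change: going from B3LYP-D3(BJ)/def2-SVP to B3LYP-D3(BJ)/def2-TZVP//B3LYP-D3(BJ)/def2-SVP, in electronic energy in the gas phase, raises the barrier, counted from the separated molecules, by 2.0 kcal/mol. Then the change of functional: going from B3LYP-D3(BJ)/def2-SVP to ωB97X-D/def2-SVP//B3LYP-D3(BJ)/def2-SVP, in electronic energy in the gas phase, raises the barrier, counted from the separated molecules, by 3.8 kcal/mol.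

Now the barriers themselves, in that same order of levels: keeping the structures of the saddle point and of the minima on both sides as B3LYP-D3(BJ)/def2-SVP gave them, the barrier in electronic energy above the separated molecules in the gas phase is 14.2 kcal/mol at B3LYP-D3(BJ)/def2-SVP, 16.2 kcal/mol at B3LYP-D3(BJ)/def2-TZVP and 18.1 kcal/mol at ωB97X-D/def2-SVP.

Reaction energies get their own paragraph. For the level of the geometries the calculation gives a reaction energy of -80.3 kcal/mol in electronic energy between the separate, relaxed molecules of the two sides at B3LYP-D3(BJ)/def2-SVP in the gas phase. The second level in the list has a reaction energy of -75.3 kcal/mol in electronic energy between the separate, relaxed molecules of the two sides at B3LYP-D3(BJ)/def2-TZVP//B3LYP-D3(BJ)/def2-SVP in the gas phase. For the third I have a reaction energy of -85.9 kcal/mol in electronic energy between the separate, relaxed molecules of the two sides at ωB97X-D/def2-SVP//B3LYP-D3(BJ)/def2-SVP in the gas phase.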